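In `CC(C)C/[C:7]([CH3:3])=[N:6]\[OH2+:2]` the carbon C7 carries two carbon groups: the methyl group C3 and an isobutyl chain. C7 is doubly bonded to N6, and N6 bears O2 as a water unit with the formal positive charge. As drawn, C3 and O2 lie on opposite sides of the double bond.

What has to happen on the way to `CC(C)C[C:7]#[N+:6][CH3:3]` and `[OH2:2]`? C3-N6 forms, C3-C7 breaks and N6-O2 breaks. The isobutyl chain stays on C7, and the positive charge ends on N6.

How high would the climb be? The forecaster reasoned that the water unit should leave easily. It thought that a methyl group would migrate less readily than a more substituted alkyl group. The forecaster expected a middling climb from these two.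

What would the step release? The forecaster argued that the strong bonding in the linear cation would be set against the lost bond to water and the separation of the fragments. It expected the step to end slightly below its start.

Now the convention: energies are given in electronic energy at ωB97M-V/def2-TZVP//B3LYP-D3(BJ)/def2-SVP in the gas phase, unless something else is named, and a barrier is counted from the reactant at its lowest located minimum. For this saddle point the calculation finds a barrier in electronic energy above the reactant at its lowest located minimum at ωB97M-V/def2-TZVP//B3LYP-D3(BJ)/def2-SVP in the gas phase that comes to 4.9 kcal/mol. The blind forecast of 21.0 kcal/mol for the barrier in electronic energy above the reactant at its lowest located minimum at ωB97M-V/def2-TZVP//B3LYP-D3(BJ)/def2-SVP in the gas phase was 16.1 kcal/mol too high.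

The energy of the whole step comes out as a reaction energy of -35.5 kcal/mol in electronic energy between the separate, relaxed molecules of the two sides at ωB97M-V/def2-TZVP//B3LYP-D3(BJ)/def2-SVP in the gas phase. On that quantity, the blind forecast of -3.0 kcal/mol for the reaction energy in electronic energy between the separate, relaxed molecules of the two sides at ωB97M-V/def2-TZVP//B3LYP-D3(BJ)/def2-SVP in the gas phase was 32.5 kcal/mol too high.

What does the kind of energy do to the same saddle point? Zero-point energy is the vibrational energy that a molecule keeps even in its lowest vibrational state. With it the result is a barrier in electronic energy with zero-point energy above the reactant at its lowest located minimum at ωB97M-V/def2-TZVP//B3LYP-D3(BJ)/def2-SVP in the gas phase that comes to 1.0 kcal/mol. Next comes a barrier in enthalpy above the reactant at its lowest located minimum at ωB97M-V/def2-TZVP//B3LYP-D3(BJ)/def2-SVP in the gas phase that comes to 2.4 kcal/mol. The harmonic treatment yields a barrier in free energy (harmonic, 1 atm) above the reactant at its lowest located minimum at ωB97M-V/def2-TZVP//B3LYP-D3(BJ)/def2-SVP in the gas phase that comes to -1.4 kcal/mol. Treating the low modes differently leads to a barrier in free energy (low modes after Grimme, 1 atm) above the reactant at its lowest located minimum at ωB97M-V/def2-TZVP//B3LYP-D3(BJ)/def2-SVP in the gas phase that comes to -0.8 kcal/mol. The other standard state leaves a barrier in free energy (low modes after Grimme, 1 M) above the reactant at its lowest located minimum at ωB97M-V/def2-TZVP//B3LYP-D3(BJ)/def2-SVP in the gas phase that comes to -0.8 kcal/mol.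

What do other levels say on the same geometries? Side by side, with the saddle point and the minima on both sides kept as optimised at B3LYP-D3(BJ)/def2-SVP, the barrier in electronic energy above the reactant at its lowest located minimum in the gas phase comes to 12.2 kcal/mol at B3LYP-D3(BJ)/def2-SVP, 10.6 kcal/mol at B3LYP-D3(BJ)/6-31G(d), 7.6 kcal/mol at M06-2X/6-31G(d), 13.9 kcal/mol at PBE0-D3(BJ)/def2-SVP and 4.9 kcal/mol at ωB97M-V/def2-TZVP.

What of a surrounding medium? For acetonitrile, going from the gas phase to a conductor-like polarizable continuum model of acetonitrile at B3LYP-D3(BJ)/def2-SVP, in electronic energy, raises the barrier, counted from the reactant at its lowest located minimum, by 3.4 kcal/mol. With the other model, going from the gas phase to the SMD (solvation model based on density) continuum model of acetonitrile at B3LYP-D3(BJ)/def2-SVP, in electronic energy, moves the barrier, counted from the reactant at its lowest located minimum, by 0.1 kcal/mol, which counts as about the same. For toluene, going from the gas phase to a conductor-like polarizable continuum model of toluene at B3LYP-D3(BJ)/def2-SVP, in electronic energy, raises the barrier, counted from the reactant at its lowest located minimum, by 1.9 kcal/mol. Finally, going from the gas phase to the SMD (solvation model based on density) continuum model of toluene at B3LYP-D3(BJ)/def2-SVP, in electronic energy, moves the barrier, counted from the reactant at its lowest located minimum, by 0.0 kcal/mol, which counts as about the same.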